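I start from the drawing: `CS/[CH:2]=[CH:3]/[CH:9]=[CH2:1].C1CC([CH:8]=[O:5])C1>>CS[C@@H:2]1[CH:3]=[CH:9][CH2:1][C@@H:8](C2CCC2)[O:5]1`. The bonds to make are C1-C8 and C2-O5. C1 is the methylene end of the diene chain. C8 is the aldehyde carbon, and it carries the cyclobutyl ring. C2 carries the methylthio group. O5 is the aldehyde oxygen. No atom leaves either molecule, so what gets broken is double-bond character. C8-O5 drops to a single bond. C3-C2 drops to a single bond. C1-C9 drops to a single bond. C9-C3 rises to a double bond. I walk round the product: C1, C9, C3, C2, O5, C8, and back to C1. That is a ring of six atoms with one oxygen in it.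

The step drawn here, read from left to right, is a hetero-Diels-Alder reaction of a diene with a heterodienophile.

The saddle point I am dealing with is the exo one, and its reacting atoms form a ring of six atoms. Now the open questions. How high is that saddle point? Is that height one number, or does it move with the method on the same structures? Where does the step land?

I need a convention before I can answer. Energies are given in electronic energy at ωB97M-V/def2-TZVP//B3LYP-D3(BJ)/def2-SVP in the gas phase and a barrier is counted from the separated molecules, unless something else is named. On that footing I commit to one number: the calculation gives a barrier of 21.6 kcal/mol above the separated molecules, in electronic energy at ωB97M-V/def2-TZVP//B3LYP-D3(BJ)/def2-SVP in the gas phase.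

Now I keep the structures fixed and swap the method. Level after level on the same structures (the saddle point and the minima on both sides, from B3LYP-D3(BJ)/def2-SVP), the barrier in electronic energy above the separated molecules in the gas phase reads 17.3 kcal/mol at B3LYP-D3(BJ)/def2-SVP, 25.0 kcal/mol at B3LYP/6-31G(d), 20.7 kcal/mol at M06-2X/6-311+G(d,p), 17.2 kcal/mol at PBE0-D3(BJ)/def2-TZVP and 21.6 kcal/mol at ωB97M-V/def2-TZVP.

Next I hold each method against the one that produced the geometries. I take them one at a time. Going from B3LYP-D3(BJ)/def2-SVP to B3LYP/6-31G(d)//B3LYP-D3(BJ)/def2-SVP, in electronic energy in the gas phase, raises the barrier, counted from the separated molecules, by 7.7 kcal/mol. Next, going from B3LYP-D3(BJ)/def2-SVP to M06-2X/6-311+G(d,p)//B3LYP-D3(BJ)/def2-SVP, in electronic energy in the gas phase, raises the barrier, counted from the separated molecules, by 3.4 kcal/mol. Then, going from B3LYP-D3(BJ)/def2-SVP to PBE0-D3(BJ)/def2-TZVP//B3LYP-D3(BJ)/def2-SVP, in electronic energy in the gas phase, moves the barrier, counted from the separated molecules, by 0.1 kcal/mol: the two values count as about the same.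

One question remains: where does the step lead? I go to the other end of the path.

The step has a -22.5 kcal/mol reaction energy between the minima at the two ends of the path, in electronic energy at ωB97M-V/def2-TZVP//B3LYP-D3(BJ)/def2-SVP in the gas phase. It also has a -18.8 kcal/mol reaction energy between the minima at the two ends of the path, in electronic energy at B3LYP-D3(BJ)/def2-SVP in the gas phase.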